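A forecaster of this step could see the structures, the bonds that change, the level and the medium; it could see no number from the calculation. The reaction as drawn is `CC[C:6]1=[C:2](Cl)[CH2:9][S:1](=O)(=O)[CH2:5]1>>CC[C:6]([C:2](Cl)=[CH2:9])=[CH2:5].O=[S:1]=O`. The step drawn here, read from left to right, is a cheletropic loss of sulfur dioxide from a 3-sulfolene to a diene. The reactant has a five-membered ring with one sulfur atom in it. S1 carries two oxygens and is bonded to C5 and C9. C6 and C2 share the ring double bond, C6 bears the ethyl group and C2 bears the chlorine. From the drawing, C9-S1 and C5-S1 break and the sulfur leaves with its two oxygens as sulfur dioxide. C9-C2 and C6-C5 rise to double bonds, and C2-C6 drops to a single bond, which leaves C5 and C9 as the methylene ends of a diene.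

The forecaster reasoned that both carbon-sulfur bonds would stretch in a single transition state while the ring double bond shifted into the two new terminal double bonds. The forecaster argued that the electronic barrier would come from two carbon-sulfur bonds that had to be well on their way to breaking before the new double bonds formed. The forecaster reasoned that the ethyl group and the chlorine would act directly on neither breaking bond, and it expected them to lower the barrier only marginally and to introduce a small asynchronicity. The forecaster expected C9-S1 to be stretched somewhat beyond C5-S1, because the alkene carbon with the chlorine should accept the developing double-bond density better and because the ethyl side should relax later. The forecaster pictured a fairly synchronous pericyclic geometry, which would put the transition state near the middle of the path.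

The calculation comes next, and energy opens it. Unless something else is named, an energy here is an electronic energy at ωB97M-V/def2-TZVP on geometries from B3LYP-D3(BJ)/def2-SVP in the gas phase, and a barrier is counted from the minimum at the reactant end of the path. The step as a whole carries a 15.8 kcal/mol reaction energy in electronic energy between the minima at the two ends of the path at ωB97M-V/def2-TZVP//B3LYP-D3(BJ)/def2-SVP in the gas phase. The climb along the path comes out as a barrier in electronic energy above the minimum at the reactant end of the path at ωB97M-V/def2-TZVP//B3LYP-D3(BJ)/def2-SVP in the gas phase that comes to 35.3 kcal/mol. The blind forecast of 34.0 kcal/mol for the barrier in electronic energy above the minimum at the reactant end of the path at ωB97M-V/def2-TZVP//B3LYP-D3(BJ)/def2-SVP in the gas phase was 1.3 kcal/mol too low, which counts as a hit.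

Geometry is the next question, one carbon-sulfur bond at a time. On the side of the chlorinated carbon, the optimised structures have a C9-S1 distance of 1.84 Å at the reactant end of the path and a C9-S1 distance of 2.23 Å at the transition state. The forecast of 2.40 Å for C9-S1 was 0.17 Å too long. On the side of the ethyl group, the corresponding pair is a C5-S1 distance of 1.84 Å at the reactant end of the path and a C5-S1 distance of 2.41 Å at the transition state. The forecast of 2.32 Å for C5-S1 was 0.09 Å too short, which counts as a hit. Set side by side, C5-S1 at the transition state, 2.41 Å, is longer than C9-S1, 2.23 Å. The forecast that C9-S1 would be stretched beyond C5-S1 does not hold.

Distances alone leave the electronic picture open, so bond orders and charges come in here. By bond order is meant the Wiberg bond order in the IAO basis, by charge the IAO charge, at B3LYP-D3(BJ)/def2-SVP. The sulfur atom S1 carries 1.92 e on S1 at the reactant end of the path, and then 1.52 e on S1 at the transition state. The methylene carbon C9 has -0.44 e on C9 at the reactant end of the path, and then -0.35 e on C9 at the transition state. Its partner C5 has -0.44 e on C5 at the reactant end of the path, and then -0.31 e on C5 at the transition state. The two breaking bonds stand at a C9-S1 bond order of 0.39 and a C5-S1 bond order of 0.30. In the carbon skeleton the calculation has a C9-C2 bond order of 1.34, a C6-C5 bond order of 1.40 and a C2-C6 bond order of 1.40. C9-S1 stands at 50% of its change in bond order, and C5-S1 stands at 60% of its change in bond order. On average the two breaking bonds stand at 55% of their change in bond order. The blind forecast that the transition state would be central holds: this is a central transition state.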